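`FC(F)[CH2:7][OH:1].Fc1cccc([N:6]=[CH2:2])c1`

On the alcohol side, C7 carries a difluoromethyl group, H7 and the oxygen O1, and O1 holds H1. On the imine side, a double bond joins the methylene end C2 to N6, and N6 bears a benzene ring with a fluorine in the meta position. As drawn, the reaction runs `FC(F)[CH2:7][OH:1].Fc1cccc([N:6]=[CH2:2])c1>>FC(F)[CH:7]=[O:1].Fc1cccc([NH:6][CH3:2])c1`. The step drawn here, read from left to right, is an uncatalysed transfer of two hydrogens from an alcohol to an imine. H7-C2 forms and H1-N6 forms, while H7-C7 breaks and O1-H1 breaks. C7-O1 rises to a double bond, and C2-N6 drops to a single bond.

From the structures alone, the forecaster reasoned that the difluoromethyl group would make O1 more acidic and H7 a poorer donor. It reasoned that the proton H1 should move to N6 with the transfer of H7 trailing, and that H1-N6 would change before O1-H1 along the path. The forecaster expected a path in two stages, since the proton should be across before H7 moves in earnest. The forecaster expected a late transition state governed by the motion of H7. The forecaster reasoned that the acidified hydroxyl group should reduce the barrier somewhat and put a figure on it.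

Throughout, energies are given in electronic energy at B3LYP-D3(BJ)/def2-SVP in the gas phase and a barrier is counted from the complex of the two partners, unless something else is named. Likewise, the charges are IAO charges and the bond orders are of Wiberg's kind, in the IAO basis.

With H7 and H1 as the atoms to watch, at 4% of the stretch of the path in which the bonds change, the electronic energy at B3LYP-D3(BJ)/def2-SVP in the gas phase is 12.1 kcal/mol above the complex of the two partners, with H7-C2 at 1.91 Å (bond order 0.05), H1-N6 at 1.61 Å (0.16), H7-C7 at 1.11 Å (0.88), O1-H1 at 0.99 Å (0.71).

Where does the transition state lie? 47% of the stretch of the path in which the bonds change lies before the transition state. The blind forecast that the transition state would be late does not hold: judged by how far the bond changes have come at the transition state, 51% on average (under 40% early, over 60% late), the transition state is central; the per cent of the stretch says where it lies on the way, which is another measure.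

How high is that saddle point? The calculation gives a barrier that comes to 36.1 kcal/mol in electronic energy above the complex of the two partners at ωB97M-V/def2-TZVP//B3LYP-D3(BJ)/def2-SVP in the gas phase. Beside it stands a barrier that comes to 28.9 kcal/mol in electronic energy above the complex of the two partners at B3LYP-D3(BJ)/def2-SVP in the gas phase. The blind forecast of 30.0 kcal/mol for the barrier in electronic energy above the complex of the two partners at B3LYP-D3(BJ)/def2-SVP in the gas phase was 1.1 kcal/mol too high, which counts as a hit.

Do the bonds that form and break change together or one after the other? The blind forecast that the path would run in two stages does not hold: the path runs in one stage. On the transfer of H1, H1-N6 has made half of its change by 39% of the stretch of the path in which the bonds change, and O1-H1 has made half of its change by 39% of that stretch. On the transfer of H7, H7-C7 has made half of its change by 54% of that stretch, and H7-C2 has made half of its change by 55% of that stretch. Between the two transfers, H1-N6 is further along than H7-C7 at the transition state. The blind forecast that H1-N6 would change before O1-H1 along the path stays open: the calculation does not settle it.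

Now look at H7-C2 and H1-N6: at 94% of the stretch of the path in which the bonds change, the electronic energy at B3LYP-D3(BJ)/def2-SVP in the gas phase is 10.5 kcal/mol above the complex of the two partners, with H7-C2 at 1.12 Å (bond order 0.87), H1-N6 at 1.02 Å (0.85), H7-C7 at 1.89 Å (0.07), O1-H1 at 1.81 Å (0.05). The point at 94% of that stretch is not the path's end: its energy stands 9.4 kcal/mol above the minimum at the product end of the path. For the step the calculation returns a reaction energy of 1.1 kcal/mol in electronic energy between the minima at the two ends of the path at B3LYP-D3(BJ)/def2-SVP in the gas phase.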